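`CC(C)(c1cccc(Cl)c1)[C:7]#[CH:1].C[S:2][OH:9]`

Both reactions start from the same small sulfur compound, `CSO`, and both send it onto a carbon-carbon triple bond at the end of a chain. In each alkyne, the inner triple-bond carbon, C7, is joined to a carbon that carries two methyl groups. The bond changes are also the same for both, and I will read them from the drawing for the 3-chlorophenyl member: `CC(C)(c1cccc(Cl)c1)[C:7]#[CH:1].C[S:2][OH:9]>>CC(C)(c1cccc(Cl)c1)[C:7](=[CH2:1])[S@@:2](C)=[O:9]`. Two bonds form and one breaks: C1-H9 forms, C7-S2 forms and O9-H9 breaks. O9 stays on S2, and the product has a methylene end at C1.

One group differs. The carbon beside C7 carries a 3-chlorophenyl ring in `[CH:1]#[C:7]C(C)(C)c1cccc(Cl)c1` and a propyl chain in `[CH:1]#[C:7]C(C)(C)CCC`. That group sits further off, on an atom that neither gains nor loses a bond, one carbon away from C7.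

What does this swap do to the barrier? How close does S2 come to C7 at the transition state? What happens to the moving hydrogen? Where does each reaction end?

Energies come in here: barriers are counted from the separated molecules; unless something else is named they are given in electronic energy, in the gas phase, at ωB97M-V/def2-TZVP//B3LYP-D3(BJ)/def2-SVP. With the two alkynes side by side, going from the 3-chlorophenyl member to the propyl member raises the barrier in electronic energy above the separated molecules at ωB97M-V/def2-TZVP//B3LYP-D3(BJ)/def2-SVP in the gas phase by 3.2 kcal/mol, from 9.5 kcal/mol to 12.7 kcal/mol.

Now the transition states, one bond at a time. The changed group hangs on the neighbour of C7. The bond to look at is C7-S2, the new link at that carbon. In the calculation, C7-S2 at the transition state of the 3-chlorophenyl member, 2.37 Å, is shorter than that bond at the transition state of the propyl member, 2.43 Å.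

Then comes H9, the hydrogen that moves from O9 to C1. The 3-chlorophenyl member has C1-H9 at 1.46 Å and C7-S2 at 2.37 Å and O9-H9 at 1.15 Å at the transition state of the 3-chlorophenyl member. The propyl member has C1-H9 at 1.43 Å and C7-S2 at 2.43 Å and O9-H9 at 1.17 Å at the transition state of the propyl member. Wherever progress is spoken of from here on, the bond orders are of Wiberg's kind, in the IAO basis, at B3LYP-D3(BJ)/def2-SVP. For the hydrogen in the 3-chlorophenyl member, O9-H9 and C1-H9 are about equally far along at the transition state of the 3-chlorophenyl member. For the propyl member, O9-H9 and C1-H9 are about equally far along at the transition state of the propyl member.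

Across the whole set of bonds, the two members are about the same in the C1-H9 distance, the O9-H9 distance, the share of its change in bond order that C1-H9 has made, the share of its change in bond order that C7-S2 has made and the share of its change in bond order that O9-H9 has made, all at the transition state. As for where the saddle point sits along the path, the transition state is central in both members.

At the far end of the step, with the product formed, the reaction energy in electronic energy between the separate, relaxed molecules of the two sides at ωB97M-V/def2-TZVP//B3LYP-D3(BJ)/def2-SVP in the gas phase for the propyl member, -28.6 kcal/mol, is higher than that for the 3-chlorophenyl member, -30.9 kcal/mol.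

Back to the barriers once more: the barrier in electronic energy above the separated molecules at B3LYP-D3(BJ)/def2-SVP in the gas phase for the 3-chlorophenyl member, 3.2 kcal/mol, is lower than that for the propyl member, 6.2 kcal/mol.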